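The bonds to be made and broken can be read off `C[Se@@:4](=[O:6])[CH2:5][CH2:7]c1ccc(C#N)cc1>>C[Se:4][OH:6].N#Cc1ccc([CH:7]=[CH2:5])cc1`: H7-O6 forms, H7-C7 breaks and C5-Se4 breaks. Se4 carries a methyl group, O6 and C5. C5 is joined to C7, and C7 carries H7 and a benzene ring with a cyano group in the para position. So H7 moves from C7 to O6, C5 parts from Se4, Se4-O6 drops to a single bond, and C7-C5 rises to a double bond. As drawn, from left to right, this step is a selenoxide syn elimination.

How high is the saddle point that carries H7 across? A height needs a convention behind it. Barriers are counted from the reactant at its lowest located minimum; unless something else is named they are given in electronic energy, in the gas phase, at ωB97M-V/def2-TZVP//B3LYP-D3(BJ)/def2-SVP. In these terms the step faces a 23.6 kcal/mol barrier in electronic energy above the reactant at its lowest located minimum at ωB97M-V/def2-TZVP//B3LYP-D3(BJ)/def2-SVP in the gas phase.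

Does that figure stay put once zero-point energy enters? The step now faces a 19.9 kcal/mol barrier in electronic energy with zero-point energy above the reactant at its lowest located minimum at ωB97M-V/def2-TZVP//B3LYP-D3(BJ)/def2-SVP in the gas phase. The same question, put to the energies of the geometry's own level, has a plain answer: going from electronic energy to electronic energy with zero-point energy at B3LYP-D3(BJ)/def2-SVP in the gas phase lowers the barrier, counted from the reactant at its lowest located minimum, by 3.7 kcal/mol.

What, then, does enthalpy make of the climb? The enthalpy of activation is the difference in enthalpy between the saddle point and the reactant, which adds the thermal terms and the pressure-volume term to the electronic energy and the zero-point energy of each. For this step the calculation puts it as a 19.8 kcal/mol barrier in enthalpy above the reactant at its lowest located minimum at ωB97M-V/def2-TZVP//B3LYP-D3(BJ)/def2-SVP in the gas phase. Going from electronic energy to enthalpy at B3LYP-D3(BJ)/def2-SVP in the gas phase lowers the barrier, counted from the reactant at its lowest located minimum, by 3.8 kcal/mol.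

And the free energy? The harmonic treatment leaves a 19.5 kcal/mol barrier in free energy (harmonic, 1 atm) above the reactant at its lowest located minimum at ωB97M-V/def2-TZVP//B3LYP-D3(BJ)/def2-SVP in the gas phase. Going from electronic energy to free energy (harmonic, 1 atm) at B3LYP-D3(BJ)/def2-SVP in the gas phase lowers the barrier, counted from the reactant at its lowest located minimum, by 4.1 kcal/mol.

Does the handling of the low modes move this figure? Next in line stands a 19.8 kcal/mol barrier in free energy (low modes after Grimme, 1 atm) above the reactant at its lowest located minimum at ωB97M-V/def2-TZVP//B3LYP-D3(BJ)/def2-SVP in the gas phase. Going from electronic energy to free energy (low modes after Grimme, 1 atm) at B3LYP-D3(BJ)/def2-SVP in the gas phase lowers the barrier, counted from the reactant at its lowest located minimum, by 3.8 kcal/mol.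

What remains is the standard state. Does a change of it shift either free energy? The harmonic figure becomes a 19.5 kcal/mol barrier in free energy (harmonic, 1 M) above the reactant at its lowest located minimum at ωB97M-V/def2-TZVP//B3LYP-D3(BJ)/def2-SVP in the gas phase. The figure with the low modes treated apart becomes a 19.8 kcal/mol barrier in free energy (low modes after Grimme, 1 M) above the reactant at its lowest located minimum at ωB97M-V/def2-TZVP//B3LYP-D3(BJ)/def2-SVP in the gas phase.

Now hold the structures fixed and return to the bare electronic energy. What do other levels make of this same saddle point and its neighbouring minima? On the geometries optimised at B3LYP-D3(BJ)/def2-SVP, the saddle point's and those of the minima on both sides, the barrier in electronic energy above the reactant at its lowest located minimum in the gas phase comes to 18.2 kcal/mol at B3LYP-D3(BJ)/def2-SVP, 21.0 kcal/mol at B3LYP-D3(BJ)/6-31G(d), 22.9 kcal/mol at M06-2X/6-31G(d) and 23.6 kcal/mol at ωB97M-V/def2-TZVP. Two of these figures can also be set against the level of the geometries themselves. Going from B3LYP-D3(BJ)/def2-SVP to B3LYP-D3(BJ)/6-31G(d)//B3LYP-D3(BJ)/def2-SVP, in electronic energy in the gas phase, raises the barrier, counted from the reactant at its lowest located minimum, by 2.8 kcal/mol. On the same reckoning, going from B3LYP-D3(BJ)/def2-SVP to M06-2X/6-31G(d)//B3LYP-D3(BJ)/def2-SVP, in electronic energy in the gas phase, raises the barrier, counted from the reactant at its lowest located minimum, by 4.7 kcal/mol.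

Where does the step lead? Its two products are `C[Se:4][OH:6]`, with the former H7 now on O6, and `[CH2:5]=[CH:7]c1ccc(C#N)cc1`, with its new double bond between C7 and C5. The step has a reaction energy in electronic energy between the minima at the two ends of the path at ωB97M-V/def2-TZVP//B3LYP-D3(BJ)/def2-SVP in the gas phase that comes to -3.3 kcal/mol. It also has a reaction energy in electronic energy between the minima at the two ends of the path at B3LYP-D3(BJ)/def2-SVP in the gas phase that comes to -6.2 kcal/mol.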